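Look first at which groups sit on and next to the reacting atoms, and take them from the drawing: `O=[C:7]1[CH2:8]/[C:4](=C/OC(F)(F)F)[O:3]1>>O=[C:7]=[O:3].FC(F)(F)OC=[C:4]=[CH2:8]`. As drawn, from left to right, this step is a loss of carbon dioxide from a 4-alkylidene beta-lactone to an allene. What do you see in the reactant? You see a four-membered ring of C7, C8, C4 and O3. C7 is the carbonyl carbon of the lactone: it bears its exocyclic oxygen and is bonded to the ring oxygen O3 and to C8. C8 is a methylene group with two hydrogens, lying between C7 and C4. C4 bears O3 and carries an exocyclic double bond to a carbon with one hydrogen, and that carbon holds the trifluoromethoxy group through its oxygen. Which bonds break? Two ring bonds break, C8-C7 and O3-C4, and the ring opens into two molecules. What is new in them? C7-O3 rises to a double bond, and C7 now bears two double bonds to oxygen. C8-C4 rises to a double bond, and C4 now bears two double bonds, one to the methylene carbon C8 and one to the carbon with the trifluoromethoxy group. Electronic energies in the gas phase, barriers from the reactant at its lowest located minimum; both levels on geometries from B3LYP-D3(BJ)/def2-SVP. Between M06-2X/def2-TZVP and ωB97M-V/def2-TZVP this step's barrier moves by -1.1 kcal/mol: from 59.9 kcal/mol to 58.8 kcal/mol. That move has a median of -1.1 kcal/mol in its class (60 steps computed alike) and runs from -1.4 kcal/mol to -0.7 kcal/mol in eight of ten: this step lies inside that span. In eight of ten or more of these steps the class's median, added to the barrier at M06-2X/def2-TZVP, gave the barrier at ωB97M-V/def2-TZVP to within 0.4 kcal/mol: on a next step of the class computed alike allow for that much. Taken as it is, this step's barrier at M06-2X/def2-TZVP misses the one at ωB97M-V/def2-TZVP by 1.1 kcal/mol; adding the median gives 58.8 kcal/mol and leaves 0.0 kcal/mol: within the allowance. The 60 steps counted include this step.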